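What sits on the reacting atoms can be read from the drawn reaction: `[BH3-:9][NH3+:4].COC(OC)[CH:5]=[O:6]>>[BH2:9][NH2:4].COC(OC)[CH2:5][OH:6]`. As drawn, from left to right, this step is a transfer of two hydrogens from an amine borane to a carbonyl group.

What does the amine borane bring? Its two heavy atoms, B9 and N4, are joined directly. B9 carries three hydrogens, one of them H9, and has a formal negative charge. N4 also carries three hydrogens, one of them H4, and has a formal positive charge. The molecule as a whole is neutral, and beyond the link between B9 and N4, nothing but hydrogen stands on either atom.

What does the carbonyl partner bring? It is an aldehyde. C5 bears one hydrogen, is doubly bonded to O6, and is attached to a carbon that holds two methoxy groups and one hydrogen. O6 has no other neighbour. The carbon with the methoxy groups changes none of its bonds as drawn.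

Which bonds change? Two bonds break and two form, and the two hydrogens end up on different atoms. H9 moves from boron to carbon: B9-H9 breaks and H9-C5 forms. H4 moves from nitrogen to oxygen: H4-N4 breaks and H4-O6 forms. C5-O6 drops to a single bond.

What is new in the products? C5 now bears two hydrogens and O6 bears the former H4, which makes an alcohol beside the carbon with the two methoxy groups. B9 and N4 each bear two hydrogens, and their formal charges are gone.

Electronic energies in the gas phase, barriers from the complex of the two partners; both levels on geometries from B3LYP-D3(BJ)/def2-SVP. The two molecules first bind to a complex that lies 15.1 kcal/mol below them at B3LYP-D3(BJ)/def2-SVP; the saddle point lies above that complex and 6.8 kcal/mol below the separated molecules: hence the barriers here count from the complex. Keep basis-set superposition in mind: with a double-zeta basis, partners that sit close use each other's basis functions, so the complex and the saddle point both come out a few kcal/mol too low relative to the separated molecules.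

This step's barrier is 8.3 kcal/mol at B3LYP-D3(BJ)/def2-SVP and 12.3 kcal/mol at ωB97M-V/def2-TZVP: it moves by +4.0 kcal/mol. Over 155 steps of the class, computed alike, that change has a median of +3.4 kcal/mol; its middle eight tenths run from +2.4 kcal/mol to +4.3 kcal/mol: this step lies inside that span. A next step of this class computed alike: its barrier at B3LYP-D3(BJ)/def2-SVP plus the class's median, give or take 1.0 kcal/mol, is what to expect at ωB97M-V/def2-TZVP: it held in eight of ten or more of these steps. For this step too the sum came within the allowance: 11.7 kcal/mol, 0.6 kcal/mol from its barrier at ωB97M-V/def2-TZVP; taken as it is, the barrier at B3LYP-D3(BJ)/def2-SVP misses that at ωB97M-V/def2-TZVP by 4.0 kcal/mol; this step is itself among the 155 steps counted.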